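In the reaction `C[SiH:6](C)[CH2:9]/[CH:7]=[CH:3]/c1ccc(Cl)cc1>>C[SiH:6](C)[C@@H:3](c1ccc(Cl)cc1)[CH:7]=[CH2:9]`, the silicon atom Si6 carries two methyl groups and one hydrogen, and its fourth bond goes to the methylene carbon C9. C9 is joined to C7, a carbon that bears one hydrogen. C7 is double-bonded to C3, and this double bond is drawn with its two chain substituents trans to each other. C3 bears one hydrogen and a phenyl ring with a chlorine atom para to the point of attachment. The reactant is an open-chain organosilane with a three-carbon unit, C9, C7 and C3, between the silicon atom and the aryl ring, and the product is an isomer of it. The silicon atom moves from one end of this unit to the other: Si6-C9 breaks, and Si6-C3 forms as a new bond. In the same step, C9-C7 rises to a double bond and C7-C3 drops to a single bond. What is new in the product is a stereocentre at C3, which now bears the dimethylsilyl group, the aryl ring, a hydrogen and a vinyl group, with C9 as the methylene end of that vinyl group.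

33 reactions that we have computed ourselves make up a card (a summary in numbers, counted over reactions of one class) of this reaction's class: each is, as drawn, a 1,3-silyl shift of an allylsilane; they all start from an (E)- or (Z)-3-substituted allylsilane with three hydrogens on silicon, an (E)-3-substituted allyldimethylsilane, or an (E)-crotylsilane with two hydrogens and an aryl or tert-butyl group on silicon. Electronic energies throughout, at ωB97M-V/def2-TZVP//B3LYP-D3(BJ)/def2-SVP in the gas phase; barriers are measured from the minimum at the reactant end of the path. The card's barriers have a median of 47.1 kcal/mol; eight of ten lie between 45.4 kcal/mol and 49.9 kcal/mol. The card checks itself: one member is left out and estimated by the median of the rest, and so each in turn; the mean miss is 1.8 kcal/mol, and 76% of the members are met within two kcal/mol. The card's estimate for this reaction, made without it, comes to 47.0 kcal/mol. This reaction's barrier from the calculation itself is 47.7 kcal/mol. This barrier lies inside the span in which eight of ten of the card's barriers lie. Estimate and calculation lie 0.7 kcal/mol apart, the estimate too low; on the mean the card errs by 1.8 kcal/mol, so this miss is the smaller. At the saddle point, in eight of ten of the card's reactions Si6-C3 measures between 2.29 Å and 2.40 Å; the card's estimate is 2.36 Å, the calculated length 2.40 Å; in eight of ten of the card's reactions Si6-C9 measures between 2.33 Å and 2.49 Å; the card's estimate is 2.37 Å, the calculated length 2.46 Å.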